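How high is the barrier of this step, when one saddle point can be quoted as several numbers?

Start with the groups on the reacting atoms in `C[N-:5][N+:8]#[C:4]C(F)(F)F.C/[CH:9]=[CH:1]\C1OCCO1>>C[N:5]1[N:8]=[C:4](C(F)(F)F)[C@H:1](C2OCCO2)[C@@H:9]1C`. C4 carries a trifluoromethyl group and N5 carries a methyl group and the negative charge, with N8 between them. In the alkene, C9 bears a methyl group and C1 bears a dioxolane ring, and the two substituents stand cis. C4-C1 and N5-C9 form, C4-N8 drops from a triple to a double bond, and C1-C9 drops to a single bond. The new ring of the product has five atoms.

As drawn, from left to right, this step is a 1,3-dipolar cycloaddition of a nitrile imine to an alkene.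

From these structures the forecaster reasoned that the dipole would be a reactive, high-energy molecule. It thought the trifluoromethyl group would make the dipole electron-poor, and that it should pair reasonably well with this alkene. The forecaster argued that the two alkene substituents should add a cost at both new bonds. It expected the dipole to have to bend as well. For the whole step, the forecaster reasoned that two pi bonds would be traded for two sigma bonds. It judged the charge-separated dipole to be the high-energy side of the step.

Now the calculation. The setting, unless another is named: electronic energy, ωB97M-V/def2-TZVP//B3LYP-D3(BJ)/def2-SVP, the gas phase, with a barrier measured from the separated molecules.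

The saddle point stands at a barrier of 4.3 kcal/mol at ωB97M-V/def2-TZVP//B3LYP-D3(BJ)/def2-SVP in the gas phase, in electronic energy, above the separated molecules. The blind forecast of 12.0 kcal/mol for the barrier in electronic energy above the separated molecules at ωB97M-V/def2-TZVP//B3LYP-D3(BJ)/def2-SVP in the gas phase turned out 7.7 kcal/mol too high.

Now go from one kind of energy to the next. With zero-point energy included, the calculation has a barrier of 5.2 kcal/mol at ωB97M-V/def2-TZVP//B3LYP-D3(BJ)/def2-SVP in the gas phase, in electronic energy with zero-point energy, above the separated molecules. Enthalpy brings a barrier of 4.7 kcal/mol at ωB97M-V/def2-TZVP//B3LYP-D3(BJ)/def2-SVP in the gas phase, in enthalpy, above the separated molecules.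

The free energy of activation is the difference in free energy between the saddle point and the starting state, the quantity that transition-state theory connects to the rate.

The harmonic treatment yields a barrier of 20.5 kcal/mol at ωB97M-V/def2-TZVP//B3LYP-D3(BJ)/def2-SVP in the gas phase, in free energy (harmonic, 1 atm), above the separated molecules. Handling the low modes after Grimme yields a barrier of 20.1 kcal/mol at ωB97M-V/def2-TZVP//B3LYP-D3(BJ)/def2-SVP in the gas phase, in free energy (low modes after Grimme, 1 atm), above the separated molecules. The molar standard state then brings a barrier of 18.2 kcal/mol at ωB97M-V/def2-TZVP//B3LYP-D3(BJ)/def2-SVP in the gas phase, in free energy (low modes after Grimme, 1 M), above the separated molecules.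

Every count so far began at the separated molecules. The two molecules also form a complex, and that minimum is a second starting point. Counted from there, the saddle point stands at a barrier of 10.9 kcal/mol at ωB97M-V/def2-TZVP//B3LYP-D3(BJ)/def2-SVP in the gas phase, in electronic energy, above the complex of the two partners. The free energy on that count, with Grimme's low modes and the molar standard state, comes to a barrier of 11.6 kcal/mol at ωB97M-V/def2-TZVP//B3LYP-D3(BJ)/def2-SVP in the gas phase, in free energy (low modes after Grimme, 1 M), above the complex of the two partners.

Last, look at where the step leads. The two sides show a reaction energy of -77.1 kcal/mol at ωB97M-V/def2-TZVP//B3LYP-D3(BJ)/def2-SVP in the gas phase, in electronic energy, between the separate, relaxed molecules of the two sides. The path itself has a reaction energy of -70.5 kcal/mol at ωB97M-V/def2-TZVP//B3LYP-D3(BJ)/def2-SVP in the gas phase, in electronic energy, between the minima at the two ends of the path. The blind forecast of -50.0 kcal/mol for the reaction energy in electronic energy between the separate, relaxed molecules of the two sides at ωB97M-V/def2-TZVP//B3LYP-D3(BJ)/def2-SVP in the gas phase turned out 27.1 kcal/mol too high.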